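Which bonds have to be made, and which have to change, in `COC(=O)[c:2]1c(=O)o[cH:4][cH:5][cH:6]1.C=CC[CH:9]=[CH2:3]>>C=CC[C@@H:9]1[C@@:2]2(C(=O)OC)C(=O)O[C@H:4]([CH:5]=[CH:6]2)[CH2:3]1`?

Two bonds have to be made, C2-C9 and C4-C3. C9-C3 drops to a single bond, C2-C6 and C5-C4 drop to single bonds as well, and C6-C5 rises to a double bond.

The step drawn here, read from left to right, is a Diels-Alder reaction of a 2-pyrone with an alkene.

Take the two molecules on the left in turn. The pyrone `COC(=O)c1cccoc1=O` is a ring of five carbons and one oxygen, with a ring carbonyl group bonded to that oxygen. Its labelled form is `COC(=O)[c:2]1c(=O)o[cH:4][cH:5][cH:6]1`: the methyl ester group sits on C2, which is also bonded to the ring carbonyl carbon, and C4 is the ring carbon bonded to the ring oxygen. C4, C5 and C6 each carry one hydrogen.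

The alkene, `C=CC[CH:9]=[CH2:3]`, is a chain of five carbons with a double bond at each end and one methylene group in the middle. The reacting double bond is C9-C3: C3 is its methylene end, and C9 carries one hydrogen and an allyl group.

On the right stands `C=CC[C@@H:9]1[C@@:2]2(C(=O)OC)C(=O)O[C@H:4]([CH:5]=[CH:6]2)[CH2:3]1`, a bridged bicycle drawn as one stereoisomer. C2 and C4 are its bridgeheads, and three bridges join them: C6 with C5, C9 with C3, and the carbonyl carbon with the ring oxygen. C2 carries the ester group, the carbonyl carbon, C6 and C9, and has no hydrogen. C4 holds the ring oxygen, C5, C3 and one hydrogen. C9 holds C2, C3, the allyl group and one hydrogen.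

The energies are electronic, in the gas phase; by reaction energy is meant the difference between the separate, relaxed molecules of the two sides; both levels are run on one set of geometries, from B3LYP-D3(BJ)/def2-SVP. The reaction energy of this step is -15.6 kcal/mol at B3LYP/def2-SVP, -28.5 kcal/mol at B3LYP-D3(BJ)/def2-SVP; the shift is -12.9 kcal/mol. Within the class, over 317 counted steps, the median shift is -10.4 kcal/mol and eight of ten fall between -12.2 kcal/mol and -8.8 kcal/mol; among those counted, this step lies under that span. For a further step in this class, its reaction energy at B3LYP/def2-SVP less 10.4 kcal/mol stands for the one at B3LYP-D3(BJ)/def2-SVP, allowing 1.8 kcal/mol, as far as that span reaches from the median; the margin is on the shift between the two levels alone, not on how accurate either level is. For this step the rule yields -15.6 kcal/mol less 10.4 kcal/mol, that is -26.0 kcal/mol; at B3LYP-D3(BJ)/def2-SVP the calculation gives -28.5 kcal/mol; 2.5 kcal/mol apart, outside the margin.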